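Let us put the step on the board: `C1CC1[N+:8](=[CH2:5])[O-:6].COC[C:4](C)=[S:3]>>COC[C@:4]1(C)[O:6][N:8](C2CC2)[CH2:5][S:3]1`. Partner A is `[CH2:5]=[N+:8]([O-:6])C1CC1`, which bears C5, O6 and N8, and partner B is `COC[C:4](C)=[S:3]`, which bears S3 and C4.

We start with the ends of each molecule. C5 is a methylene end, doubly bonded to N8. N8 carries the cyclopropyl ring and a formal positive charge, and O6, on the same nitrogen, holds the formal negative charge. In partner B, C4 bears a methyl group and a methoxymethyl group, and S3 is doubly bonded to C4 and carries nothing else.

The step drawn here, read from left to right, is a 1,3-dipolar cycloaddition of a nitrone to a thiocarbonyl group.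

Two bonds form, C5-S3 and O6-C4. C5 has to reach S3, and O6 has to reach C4. C5-N8 drops to a single bond, and S3-C4 drops to a single bond. The N8-O6 bond is drawn single on both sides. The product is a five-membered ring holding one sulfur, one oxygen, one nitrogen and two carbons. What do the new contacts look like at the saddle point, which partner gives electrons, and how high is the climb?

The transition state is exo, and its reacting atoms form a ring of five atoms. The optimised structure has C5-S3 at 2.58 Å and O6-C4 at 2.03 Å at the transition state, along with a single imaginary frequency of 211i cm-1. The finished ring has a C5-S3 distance of 1.87 Å at the product end of the path and an O6-C4 distance of 1.45 Å.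

By bond order is meant the Wiberg bond order in the IAO basis, by charge the IAO charge, at B3LYP-D3(BJ)/def2-SVP. Now, how far has each new bond come? The saddle point has a C5-S3 bond order of 0.29 at the transition state and an O6-C4 bond order of 0.36. C5-S3 has made 28% of its change in bond order, and O6-C4 has made 37% of its change in bond order. The two forming bonds have made 33% of their change in bond order on average, with a synchronicity of 0.88 at the transition state. What about the bonds already in place? Here we find a C5-N8 bond order of 1.48 at the transition state, an S3-C4 bond order of 1.45 and an N8-O6 bond order of 1.17. Where on the path does that put us? This is an early transition state.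

Which partner gives electrons? Partner A has given up 0.11 e of charge at the transition state, and partner B has taken up 0.11 e of charge at the transition state. Atom by atom, the oxygen end holds -0.52 e on O6 at the reactant end of the path and then -0.44 e on O6 at the transition state. The sulfur end holds -0.15 e on S3 at the reactant end of the path and then -0.22 e on S3 at the transition state.

Now we turn to the energies. What follows is free energy (harmonic, 1 M) at ωB97M-V/def2-TZVP on geometries from B3LYP-D3(BJ)/def2-SVP in the gas phase, with each barrier counted from the separated molecules, wherever nothing else is named. What separates the frontier orbitals of the two partners? The gap from the HOMO of partner B to the LUMO of partner A at B3LYP-D3(BJ)/def2-SVP, 5.2 eV, is larger than the gap from the HOMO of partner A to the LUMO of partner B at B3LYP-D3(BJ)/def2-SVP, 4.0 eV.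

How high is the climb? The calculation gives a 12.5 kcal/mol barrier in free energy (harmonic, 1 M) above the separated molecules at ωB97M-V/def2-TZVP//B3LYP-D3(BJ)/def2-SVP in the gas phase. What does it cost to bend each partner into shape? The electronic distortion energy of partner B at B3LYP-D3(BJ)/def2-SVP in the gas phase, 8.8 kcal/mol, is smaller than that of partner A, 11.4 kcal/mol. Against those costs stands an electronic interaction energy of -25.8 kcal/mol between the two distorted partners at the transition state at B3LYP-D3(BJ)/def2-SVP in the gas phase.

And where does the step end? The calculation closes it with a reaction energy that comes to -18.8 kcal/mol in free energy (harmonic, 1 M) between the separate, relaxed molecules of the two sides at ωB97M-V/def2-TZVP//B3LYP-D3(BJ)/def2-SVP in the gas phase.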